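The case joins two molecules, `C[CH:5]=[CH2:8].CN1N[CH2:3][C:6]1=O>>CN1N[CH2:3][CH:5](C)[CH2:8][C:6]1=O`. Partner A is `CN1N[CH2:3][C:6]1=O`, which bears C3 and C6, and partner B is `[CH2:8]=[CH:5]C`, which bears C5 and C8. As drawn, partner A is a four-membered ring that holds two adjacent nitrogen atoms, a methylene group and a carbonyl carbon, and partner B is an alkene with one methyl group. The bonds C5-C3 and C8-C6 form and C3-C6 breaks, which leaves a six-membered ring. In the calculation, at the reactant end of the path the two partners lie side by side in one complex.

In the order reactant end of the path, transition state, product end, the bonds that change have these Wiberg orders (IAO basis, at B3LYP-D3(BJ)/def2-SVP): C5-C3 0.00, 0.17, 0.97; C8-C6 0.00, 0.65, 0.96; C3-C6 0.93, 0.60, 0.01; C5-C8 1.96, 1.22, 0.99. C8-C6 joins the methylene end of the alkene to the carbonyl carbon, whereas C5-C3 joins the methyl-bearing alkene carbon to the ring methylene group; among the bonds that form or break the one furthest along at the transition state is C8-C6, which forms, at 67% of its change in bond order; the one least far along is C5-C3, which forms, at 18%. Over the bonds that form or break (C5-C3, C8-C6 and C3-C6), and not over those that only change their order, the synchronicity at the transition state comes to 0.67; at 1 all of them would have gone through the same share of their change in bond order.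

Atom by atom, the IAO charge, at B3LYP-D3(BJ)/def2-SVP, in e at the reactant end of the path, the transition state, the product end: C3 -0.20, -0.24, -0.14; C6 0.41, 0.39, 0.40; C8 -0.32, -0.30, -0.29; C5 -0.11, 0.06, -0.10. C5 is the alkene carbon that carries the methyl group and stands next to C8, and C5 is more positive at the transition state than at either end of the path: by 0.17 e than at the reactant end, by 0.16 e than at the product end. For the alkene taken whole, with its methyl group, partner B as a whole bears a net charge of +0.31 e at the transition state: it has given up that much negative charge to the other partner. The Wiberg orders of an atom's own changing bonds, summed at the reactant end of the path, then at the transition state, then at the product end: C5 (C5-C3 and C5-C8): 1.96, 1.39, 1.96, with its lowest value at the transition state. Lowest at the transition state, by 0.10 or more against both ends, in 84, neither lowest nor highest by that much in 15, highest in 1: that is how the sum of the orders of an atom's changing bonds stands in every 100 labelled carbon and hydrogen atoms, in the steps computed for this set as this one was, that have two or more such bonds and are more positive at the transition state than at either end of the path; C5 is among the 84 with the lowest sum at the transition state. With the reacting atoms C3, C5, C8 and C6 arranged in a ring of four atoms at the transition state, the calculation gives a barrier in electronic energy above the separated molecules at ωB97M-V/def2-TZVP//B3LYP-D3(BJ)/def2-SVP in the gas phase that comes to 72.0 kcal/mol.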